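Which bonds have to be made and broken, and between which labelled atoms, in the step `O=[c:9]1[o:8][n:7][c:5](-[c:6]2ccco2)[o:1]1>>O=[C:9]=[O:8].c1co[c:6]([N:7]=[C:5]=[O:1])c1`, and what does each reacting atom bear on either side of the arrow?

The step drawn here, read from left to right, is a loss of carbon dioxide from a dioxazolone to an isocyanate (the Lossen type).

One bond forms, C6-N7, and three break: C6-C5, N7-O8 and C9-O1. Two bonds change in order: C5-O1 rises to a double bond, and O8-C9 rises to a double bond. The reactant `O=[c:9]1[o:8][n:7][c:5](-[c:6]2ccco2)[o:1]1` is a five-membered ring of C9, O8, N7, C5 and O1. C9 is a carbonyl carbon: it bears an oxygen outside the ring and is bonded to the ring oxygens O8 and O1. O8 is bonded to N7, O1 is bonded to C5, and N7 and C5 are neighbours in the ring. C5 carries the one substituent, a furan ring attached through C6, the furan carbon bonded to the furan oxygen. N7 carries nothing beyond its two ring neighbours, and none of the labelled atoms bears a hydrogen.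

The step gives two molecules from one, and the five-membered ring of the reactant is gone. Carbon dioxide `O=[C:9]=[O:8]` holds C9, O8 and the oxygen that stood outside the ring, with C9 now doubly bonded to both. The isocyanate `[O:1]=[C:5]=[N:7][c:6]1ccco1` holds the furan ring, now on N7 through the new bond C6-N7, and N7 is doubly bonded to C5, which is doubly bonded to O1.

The geometries come from B3LYP-D3(BJ)/def2-SVP; the barriers, electronic energies in the gas phase, count from the reactant at its lowest located minimum. The barrier of this step: 40.5 kcal/mol at B3LYP/def2-SVP; 40.3 kcal/mol at B3LYP-D3(BJ)/def2-SVP; the move, -0.2 kcal/mol. The 213 steps of its class computed alike show -0.3 kcal/mol in the median for that change, eight of ten between -0.6 kcal/mol and -0.2 kcal/mol: this step lies at the upper edge of that span. Between B3LYP/def2-SVP and B3LYP-D3(BJ)/def2-SVP the class's median move is small, -0.3 kcal/mol: on a next step of this class computed alike it is the allowance that counts: 0.3 kcal/mol around the barrier at B3LYP/def2-SVP with the median added, as in eight of ten or more of these steps. For this step too the sum came within the allowance: 40.2 kcal/mol, 0.1 kcal/mol from its barrier at B3LYP-D3(BJ)/def2-SVP; taken as it is, the barrier at B3LYP/def2-SVP misses that at B3LYP-D3(BJ)/def2-SVP by 0.2 kcal/mol; this step is one of the 213 steps counted.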